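`[CH:9]#[N+:6][O-:8].C1C[C:7](=[O:2])C1>>C1C[C:7]2(C1)[O:8][N:6]=[CH:9][O:2]2`

`Br[C:9]#[N+:6][O-:8].C1C[C:7](=[O:2])C1>>Br[C:9]1=[N:6][O:8][C:7]2(CCC2)[O:2]1`

The two reactions shown share their class: either one, taken from left to right as drawn, is a 1,3-dipolar cycloaddition of a nitrile oxide to a carbonyl group.

The ketone is the same in the hydrogen member and the bromo member: cyclobutanone, a four-membered carbon ring in which C7 carries O2 as its carbonyl oxygen. On the left-hand side of each reaction it stands beside a nitrile oxide, a chain of C9, N6 and O8 with a formal plus charge on N6 and a formal minus charge on O8. On the right-hand side stands one molecule with no formal charges: a five-membered ring of C9, N6, O8, C7 and O2, joined to the four-membered ring through C7. C9-O2 and O8-C7 are the new bonds. C9-N6 drops from a triple to a double bond, and O2-C7 drops to a single bond. The one group changed sits on C9, an atom whose bonds change, on both sides: the hydrogen member has a hydrogen there, the bromo member a bromine.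

A reaction energy is, for both members, the difference between the separate, relaxed molecules of the two sides, left-hand side subtracted from right-hand side; what is compared throughout is the electronic reaction energy at B3LYP-D3(BJ)/def2-SVP; a difference of 1.0 kcal/mol or less is too close to call; above that, the lower reaction energy is the more negative or less positive one; structures are not part of the comparison: reactants and products are the gas-phase ones in both media.

The hydrogen member's reaction energy in the gas phase amounts to -30.9 kcal/mol, the bromo member's to -35.0 kcal/mol; the two differ by 4.1 kcal/mol, with the bromo member the lower.

In a conductor-like polarizable continuum model of acetonitrile the hydrogen member shows a reaction energy of -28.0 kcal/mol, the bromo member one of -32.2 kcal/mol: a difference of 4.2 kcal/mol, and the bromo member lies lower.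

On paper, the bromo member's reaction forwards and the hydrogen member's backwards add up to an exchange, whose energy is the bromo member's reaction energy less the hydrogen member's.

Putting the conductor-like model of acetonitrile in place of the gas phase shifts the hydrogen member's reaction energy by +2.9 kcal/mol and the bromo member's by +2.8 kcal/mol; the difference between the two changes by 0.1 kcal/mol, from -4.1 kcal/mol to -4.2 kcal/mol.

Within the class (42 counted pairs from 42 reactions), the median shift of a reaction energy is 2.7 kcal/mol in size, the median change of a difference 0.4 kcal/mol; eight in ten differences change by 0.7 kcal/mol or less; for the 40 pairs that can be ranked in the gas phase, the ranking in the conductor-like model of acetonitrile is the same in 37, reversed in none and too close to call in 3; that count includes this pair.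

For a pair of the class that was not counted, carry the difference in the gas phase over unchanged; eight times out of ten the difference in the conductor-like model of acetonitrile lies within 0.7 kcal/mol of that; the lower member stays the lower in 37 of 40 pairs that can be ranked; single reaction energies are shifted at least twice as much, 2.7 kcal/mol against 0.4 kcal/mol in the median; agreement between the two settings is counted; the accuracy of the continuum model is a separate matter.

This pair's own difference changes by 0.1 kcal/mol between the two settings, within the rule's 0.7 kcal/mol; the ranking is the same both times: the bromo member lies lower in the gas phase and in the conductor-like model of acetonitrile.

How often such an estimate holds was counted on some computed cases of the class; for further cases it may hold less often.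

On the same geometries the more reliable ωB97M-V/def2-TZVP gives gas-phase reaction energies of -37.4 kcal/mol for the hydrogen member and -43.3 kcal/mol for the bromo member.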